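`FC(F)(F)[C:7]1=[CH:1][C@H:8]2O[C@@H:2]1[CH:9]=[CH:5]2`

Start with the drawing, the way you would at the bench. The trifluoromethyl group sits on C7, and every other carbon of the skeleton carries one hydrogen. C7 is double-bonded to C1 and singly bonded to the bridgehead C2. C1 is bonded to the other bridgehead, C8. The oxygen joins the two bridgeheads. A two-carbon bridge also joins them, with C5 on C8, C9 on C2 and a double bond between C5 and C9. The group therefore stands right next to C2, while C1 lies between it and C8.

The step as drawn runs `FC(F)(F)[C:7]1=[CH:1][C@H:8]2O[C@@H:2]1[CH:9]=[CH:5]2>>FC(F)(F)[c:7]1[cH:1][cH:8]o[cH:2]1.[CH:5]#[CH:9]`.

The step drawn here, read from left to right, is a retro-Diels-Alder loss of an alkyne from a 7-oxanorbornadiene to a furan.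

Two bonds break, C8-C5 and C2-C9, and they are the two that hold the carbon bridge on the bridgeheads. That leaves the five-membered ring of the oxygen, C8, C1, C7 and C2 as the furan, with C5 and C9 going off as acetylene. Inside the ring, C8-C1 rises to a double bond, C7-C2 rises to a double bond, and C1-C7 drops to a single bond. In the leaving piece, C9-C5 rises to a triple bond.

What should one expect from these structures alone? One would expect a single continuous process through one cyclic transition state, with no intermediate along the way. The forecaster reasoned that the barrier should stay moderate because a furan forms and the bicycle comes apart. It also argued that both carbon-carbon bonds would have to be largely broken before that gain could be felt. The forecaster thought the trifluoromethyl group on C7 would polarize the diene part slightly. It reasoned that the bond on the more electron-poor side should lag, so that C8-C5 should change before C2-C9. The forecaster expected a late transition state because the gain from the furan should arrive late and both bonds would need to be long by then.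

Now for the calculation, and first the terms on which its numbers stand. The level is B3LYP-D3(BJ)/def2-SVP in the gas phase and the energies are given in electronic energy, unless something else is named; a barrier is counted from the minimum at the reactant end of the path. Bond orders are Wiberg bond orders in the IAO basis.

The thing to look at near the top of the climb is the pair of breaking carbon-carbon bonds, since they carry the whole change of skeleton. 51% into the stretch of the path in which the bonds change, the electronic energy at B3LYP-D3(BJ)/def2-SVP in the gas phase stands at 36.7 kcal/mol above the minimum at the reactant end of the path; C8-C5 is 2.18 Å long (bond order 0.40), C2-C9 is 2.10 Å long (0.43).

How high is that summit? The climb comes out as a 36.7 kcal/mol barrier in electronic energy above the minimum at the reactant end of the path at B3LYP-D3(BJ)/def2-SVP in the gas phase. Beside it stands a 41.9 kcal/mol barrier in electronic energy above the minimum at the reactant end of the path at ωB97M-V/def2-TZVP//B3LYP-D3(BJ)/def2-SVP in the gas phase. On the height of the barrier, the blind forecast of 32.0 kcal/mol for the barrier in electronic energy above the minimum at the reactant end of the path at B3LYP-D3(BJ)/def2-SVP in the gas phase came out 4.7 kcal/mol too low.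

Where on the path does the summit lie? The transition state comes at 52% of the stretch of the path in which the bonds change. The blind forecast that the transition state would be late does not hold: judged by how far the bond changes have come, the transition state is central.

Do the two bonds change together or one after the other? Each can be timed by the point where it has gone through the middle of its change. C8-C5 reaches half of its change at 44% of the stretch of the path in which the bonds change, and C2-C9 reaches half of its change at 47% of that stretch. Concerning the sequence, the blind forecast that C8-C5 would change before C2-C9 along the path stays open: the calculation does not settle it. The forecast that the path would run in one stage holds: along the path the bonds change in one stage.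

Past the summit, the same two bonds are still the ones to watch. 73% into the stretch of the path in which the bonds change, the electronic energy at B3LYP-D3(BJ)/def2-SVP in the gas phase stands at 31.0 kcal/mol above the minimum at the reactant end of the path; C8-C5 is 2.39 Å long (bond order 0.15), C2-C9 is 2.33 Å long (0.17).

At 73% of that stretch the path is not yet at its end: the energy there lies 20.8 kcal/mol above the minimum at the product end of the path. The calculation gives a reaction energy of 10.2 kcal/mol in electronic energy between the minima at the two ends of the path at B3LYP-D3(BJ)/def2-SVP in the gas phase.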